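`O=[S:4]1(=O)[CH2:1][CH:5]=[CH:7][C@H:2]1F`

Fluorine and one hydrogen sit on C2, two hydrogens on C1, and two oxo groups on the sulfur S4 that joins these two carbons in `O=[S:4]1(=O)[CH2:1][CH:5]=[CH:7][C@H:2]1F`. The ring has five members, running S4, C1, C5, C7, C2 and back to S4, with a double bond between C5 and C7, and each of these two alkene carbons bears one hydrogen and no other group. C2 is the one stereocentre as drawn, and the two carbons bonded to sulfur differ: C1 is a methylene carbon, whereas C2 is a fluorinated methine carbon. The step as drawn is `O=[S:4]1(=O)[CH2:1][CH:5]=[CH:7][C@H:2]1F>>O=[S:4]=O.F/[CH:2]=[CH:7]\[CH:5]=[CH2:1]`. The step drawn here, read from left to right, is a cheletropic loss of sulfur dioxide from a 3-sulfolene to a diene. Two bonds break, both at sulfur: C1-S4 and C2-S4. S4 departs with both of its oxygen atoms still attached, as `O=S=O`. The four carbons stay connected in the order C1, C5, C7, C2, and the ring is gone. C1-C5 rises to a double bond, C7-C2 rises to a double bond, and C5-C7 drops to a single bond. The result is `[CH2:1]=[CH:5]/[CH:7]=[CH:2]\F`, an open-chain diene whose terminal C1 bears two hydrogens and whose other terminus C2 bears fluorine and one hydrogen. C2 is no stereocentre any more; the new double bond C7-C2 is drawn with the Z configuration, fluorine and C5 on the same side. Electronic energies in the gas phase, barriers from the reactant at its lowest located minimum; both levels on geometries from B3LYP-D3(BJ)/def2-SVP. This step's barrier reads 29.3 kcal/mol at M06-2X/def2-TZVP and 31.9 kcal/mol at ωB97M-V/def2-TZVP, a move by +2.6 kcal/mol. Among the 477 steps of its class computed alike the median move is +2.1 kcal/mol; between +1.7 kcal/mol and +2.7 kcal/mol lie eight of ten: this step lies inside that span. The barrier at M06-2X/def2-TZVP with the class's median added came within 0.6 kcal/mol of the barrier at ωB97M-V/def2-TZVP in eight of ten or more of these steps: allow for as much on a next step of the class. This step's own sum, 31.4 kcal/mol, misses its barrier at ωB97M-V/def2-TZVP by 0.5 kcal/mol: within the allowance.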